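What sits on and next to the reacting atoms in `c1ccc([C:3](=[CH:5]/[CH:1]=[CH2:8])/[CH:10]=[CH:11]\[CH3:4])nc1>>c1ccc([C:3](/[CH:5]=[CH:1]\[CH3:8])=[CH:10]/[CH:11]=[CH2:4])nc1`? C4 is a methyl carbon: it bears H4 and two further hydrogens, and it is bonded to C11. C8 is a methylene end, joined by a double bond to C1. Neither of these two carbons carries any other group. The one substituent on the chain is a pyridine ring, bonded to C3 through the ring carbon next to its nitrogen. C3 stands three bonds from C4 and three bonds from C8.

The step drawn here, read from left to right, is a [1,7]-sigmatropic hydrogen shift.

What is the molecule in which this step takes place? It is an open chain of seven carbons, running C8, C1, C5, C3, C10, C11, C4. Three double bonds lie along it, C8-C1, C5-C3 and C10-C11, with single bonds between them, and the methyl carbon C4 closes the chain. C1, C5, C10 and C11 each bear one hydrogen, and C3 bears none.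

Which bonds to hydrogen change? One bond forms and one breaks: H4-C8 is the new bond, and H4-C4 breaks.

What happens along the chain? Each of its six carbon-carbon bonds changes its order. C4-C11, C10-C3 and C5-C1 each rise to a double bond. C11-C10, C3-C5 and C1-C8 each drop to a single bond.

What does the product bear at the reacting atoms? C8 is now a methyl carbon and C4 a methylene end. Drawn without its labels, the product is the same molecule as the reactant.

Both barriers count from the reactant at its lowest located minimum, at B3LYP-D3(BJ)/def2-SVP in the gas phase, with geometries and harmonic frequencies of that level; in this class one molecule passes through the saddle point. Vibrations keep half a quantum each even at absolute zero: the zero-point energy; its change on the way to the saddle point goes into the barrier. In electronic energy 22.4 kcal/mol, with zero-point energy 20.2 kcal/mol: this reaction's correction comes to -2.2 kcal/mol. Over 333 counted reactions of the class: a median of -2.6 kcal/mol, -3.0 kcal/mol to -2.2 kcal/mol for four in five. For a further reaction of the class: its electronic barrier less 2.6 kcal/mol, margin 0.4 kcal/mol: enough in at least four of five counted reactions. Here: 19.8 kcal/mol with the median correction, 20.2 kcal/mol by the calculation: 0.4 kcal/mol apart, inside the margin. With the geometries unchanged, a better level, ωB97M-V/def2-TZVP, gives this step an electronic barrier of 29.5 kcal/mol.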